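`COC[C:1](=[CH2:6])[CH2:8][O:9][C:3](SC)=[S:2]>>COC[C:1]([CH2:6][S:2][C:3](SC)=[O:9])=[CH2:8]` and `CO[C:1](=[CH2:6])[CH2:8][O:9][C:3](SC)=[S:2]>>CO[C:1]([CH2:6][S:2][C:3](SC)=[O:9])=[CH2:8]`.

Taken from left to right as drawn, the one reaction is a [3,3] rearrangement of an O-allylic thiono compound to the S-allylic thiolo compound, drawn as one step and so is the other.

The single change between the two is the group on C1: the methoxymethyl member has a methoxymethyl group there, the methoxy member a methoxy group. Left-hand side of each reaction: the O-allylic thiono compound. C1 is doubly bonded to the methylene end C6 and singly bonded to the methylene C8, C8 carries O9, and O9 is joined to C3, which holds S2 by a double bond and also bears a methylthio group. Right-hand side of each reaction: the S-allylic thiolo compound, with C3 now a carbonyl carbon, linked through S2 to an allyl unit whose terminal methylene is C8.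

S2-C6 is the new bond. O9-C8 is lost. C3-O9 rises to a double bond. C8-C1 rises to a double bond. S2-C3 drops to a single bond. C1-C6 drops to a single bond.

The changed group sits on C1 on both sides of each reaction, so it stands right on an atom whose bonds change, between C6 and C8. In the methoxy member its oxygen is bonded to C1 directly; in the methoxymethyl member a methylene stands between that oxygen and C1.

Two reaction energies within 1.0 kcal/mol of each other are too close to call; otherwise the more negative one is named as the lower; the four reaction energies are computed at B3LYP-D3(BJ)/def2-SVP for the gas phase; structures are not part of the comparison: reactants and products are those of B3LYP-D3(BJ)/def2-SVP, and so are the harmonic frequencies; one definition serves both members: right-hand side less left-hand side, taken between the reactant and the product, each at its lowest located minimum; in the free energies the temperature is 298.15 K and each molecule is an ideal gas at 1 atm.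

Taken in electronic energy, the reaction energy is -12.9 kcal/mol in the methoxymethyl member's case and -14.6 kcal/mol in the methoxy member's; the difference comes to 1.7 kcal/mol, and the lower value belongs to the methoxy member.

The reaction energies in free energy are -16.0 kcal/mol (the methoxymethyl member) and -16.4 kcal/mol (the methoxy member): a difference of 0.4 kcal/mol, too close to call.

The difference, the methoxy member's reaction energy less the methoxymethyl member's, is what a formal exchange would cost or give: the methoxy member's reaction forwards together with the methoxymethyl member's backwards.

The step from electronic energy to free energy changes the reaction energy of the methoxymethyl member by -3.1 kcal/mol and that of the methoxy member by -1.8 kcal/mol; the difference was -1.7 kcal/mol and becomes -0.4 kcal/mol: a change of 1.3 kcal/mol.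

From 121 reactions of this class 143 pairs were formed and counted: by size, reaction energies shift by 0.8 kcal/mol in the median and differences change by 0.5 kcal/mol; eight in ten differences change by no more than 1.2 kcal/mol; 64 pairs can be ranked in electronic energy, and in free energy the ranking is unchanged in 47, reversed in 1 and lost, as too close, in 16; that count includes this pair.

Looking ahead to the next pair of this class, no correction is applied: the difference in electronic energy is taken over in free energy, and eight times out of ten that misses by 1.2 kcal/mol or less; the ranking is kept in 47 of 64 ranked pairs; for a single reaction energy the median shift is 0.8 kcal/mol, above the difference's 0.5 kcal/mol yet under two times that; whether the harmonic treatment is right in itself, these counts do not say.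

For this pair the rule is off by 1.3 kcal/mol, a miss outside the 1.2 kcal/mol that covers eight pairs in ten; the methoxy member lies lower in electronic energy, while in free energy no lower member can be named.

How often such an estimate holds was counted on some computed cases of the class; for further cases it may hold less often.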